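Start with what sits on each reacting atom in the starting ether `[CH2:8]=[C:2](OC)[O:3][CH2:7][C:9](=[CH2:4])c1ccc(Br)cc1`. C2 carries a methoxy group and O3, and a double bond ties it to C8, a bare methylene end. From O3 the chain goes on to C7, a methylene carbon, and C7 is attached to C9. C9 carries the para-bromophenyl group and a double bond to C4, the second methylene end. Read along the chain C8, C2, O3, C7, C9, C4 and you count six atoms with a double bond at each end. The methoxy group stands next to C8, and the aryl ring stands next to C4. The bromine and the ring carbons take no part in any bond change.

Now look at the product `[CH2:7]=[C:9]([CH2:4][CH2:8][C:2](=[O:3])OC)c1ccc(Br)cc1`. The two methylene ends are joined: the new bond C8-C4 forms. O3-C7 breaks. C2-O3 rises to a double bond, and C2 ends up as the carbon of the ester group, with the methoxy group still on it. C7-C9 rises to a double bond, which leaves the aryl ring on an alkene carbon with C7 as its new methylene end. C8-C2 and C9-C4 each drop to a single bond.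

As drawn, from left to right, this step is a Claisen-type [3,3]-sigmatropic rearrangement of an allyl vinyl or allyl aryl ether, sulfide or amine.

Three things are open. Where on the path does the transition state lie? How high is it? And do the bond that forms and the bond that breaks change together or one after the other?

The level is B3LYP-D3(BJ)/def2-SVP in the gas phase and the energies are given in electronic energy, unless something else is named; a barrier is counted from the minimum at the reactant end of the path. By bond order is meant the Wiberg bond order in the IAO basis, by charge the IAO charge. In the calculation, the reacting atoms make a ring of six atoms at the transition state, in a boat shape.

Two distances deserve a chemist's attention here: the gap between the methylene ends C8 and C4, and the link between O3 and C7. At 1% of the stretch of the path in which the bonds change the electronic energy at B3LYP-D3(BJ)/def2-SVP in the gas phase is 10.3 kcal/mol above the minimum at the reactant end of the path, with C8-C4 at 2.86 Å (bond order 0.03), O3-C7 at 1.48 Å (0.87).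

Next, go to the top of the climb. The transition state lies at 38% of the stretch of the path in which the bonds change, and judged by how far the bond changes have come, the transition state is early. The calculation sets the climb at a 20.5 kcal/mol barrier in electronic energy above the minimum at the reactant end of the path at B3LYP-D3(BJ)/def2-SVP in the gas phase. Beside it stands a 25.6 kcal/mol barrier in electronic energy above the minimum at the reactant end of the path at ωB97M-V/def2-TZVP//B3LYP-D3(BJ)/def2-SVP in the gas phase.

Now for the two bonds against each other, the one being made and the one being cut. Along the path the bonds change in one stage. At the transition state, C8-C4 is less advanced than O3-C7. Each bond also has its own midpoint on the way. O3-C7 is half changed at 40% of the stretch of the path in which the bonds change, and C8-C4 is half changed at 54% of that stretch.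

Past the transition state, the same two distances are worth another look, along with the energy. At 74% of the stretch of the path in which the bonds change the electronic energy at B3LYP-D3(BJ)/def2-SVP in the gas phase is 3.1 kcal/mol above the minimum at the reactant end of the path, with C8-C4 at 2.05 Å (bond order 0.74), O3-C7 at 2.20 Å (0.11).

At 74% of that stretch the path is not yet at its end: the energy there lies 39.4 kcal/mol above the minimum at the product end of the path. The step as a whole comes out with a reaction energy of -36.3 kcal/mol in electronic energy between the minima at the two ends of the path at B3LYP-D3(BJ)/def2-SVP in the gas phase.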